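`[BH3-:3][NH3+:5].FC(F)[C:7](C1CCC1)=[O:8]>>[BH2:3][NH2:5].FC(F)[C@@H:7](C1CCC1)[OH:8]`

`[BH3-:3][NH3+:5].FC(F)[C:7](c1ccccc1Cl)=[O:8]>>[BH2:3][NH2:5].FC(F)[C@H:7](c1ccccc1Cl)[OH:8]`

One class holds both reactions shown: taken from left to right as drawn, either one is a transfer of two hydrogens from an amine borane to a carbonyl group.

One group is swapped: the cyclobutyl member has a four-membered carbon ring on C7, and the 2-chlorophenyl member has a benzene ring bearing chlorine there. On the left-hand side of each reaction stand two molecules: the amine borane, with H3 on B3 and H5 on N5, and a ketone whose carbonyl carbon C7 is double-bonded to O8 and carries a difluoromethyl group beside the swapped group. On the right-hand side stand two molecules as well: the boron-nitrogen molecule that remains of the amine borane, now without H3 and H5, and an alcohol. In both reactions the right-hand side has two new bonds, H3-C7 and H5-O8, and lacks B3-H3 and H5-N5. C7-O8 drops to a single bond. The swapped group is attached directly to C7, an atom whose bonds change, on both sides: in the ketone C7 is the carbonyl carbon, and in the alcohol C7 carries the former H3 and O8. In the 2-chlorophenyl member the chlorine stands on the ring carbon next to the one bonded to C7.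

The structures of reactants and products were optimised once, at B3LYP-D3(BJ)/def2-SVP, and both levels use them; either member's reaction energy is a difference between the separate, relaxed molecules of the two sides: right-hand side less left-hand side; lower means further towards the negative; at 1.0 kcal/mol or less apart, two reaction energies are too close to call; only the level changes; the reaction energies stay electronic and in the gas phase.

Taken at B3LYP/def2-SVP, the reaction energy is -24.8 kcal/mol in the cyclobutyl member's case and -27.3 kcal/mol in the 2-chlorophenyl member's: the 2-chlorophenyl member is lower in reaction energy by 2.5 kcal/mol.

For the reaction energy at B3LYP-D3(BJ)/def2-SVP the calculation returns -25.1 kcal/mol for the cyclobutyl member and -27.6 kcal/mol for the 2-chlorophenyl member; the two differ by 2.5 kcal/mol, with the 2-chlorophenyl member the lower.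

Subtracting the cyclobutyl member's reaction energy from the 2-chlorophenyl member's gives the energy of a formal exchange: the 2-chlorophenyl member's reaction forwards, the cyclobutyl member's backwards.

Putting B3LYP-D3(BJ)/def2-SVP in place of B3LYP/def2-SVP shifts the cyclobutyl member's reaction energy by -0.3 kcal/mol and the 2-chlorophenyl member's by -0.3 kcal/mol; the difference is -2.5 kcal/mol both times: unchanged to the tenth.

From 249 reactions of this class 271 pairs were formed and counted: 0.3 kcal/mol is the median size of a difference's change, 0.5 kcal/mol that of a reaction energy's shift; in eight pairs out of ten the change is 0.6 kcal/mol or less; a lower member can be named at B3LYP/def2-SVP in 202 pairs: at B3LYP-D3(BJ)/def2-SVP the same member is lower in 187, the other in none, and the call is too close in 15; that count includes this pair.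

For a pair of the class that was not counted, estimate the difference at B3LYP-D3(BJ)/def2-SVP by the one at B3LYP/def2-SVP; eight times out of ten the two lie within 0.6 kcal/mol; in 187 of the 202 ranked pairs the lower member stays the same; single reaction energies are shifted more, but less than twice as much: 0.5 kcal/mol against 0.3 kcal/mol in the median; the counts compare one setting with the other and give no verdict on either level.

The rule holds exactly here: the difference is the same to the tenth at both settings; the ranking is the same both times: the 2-chlorophenyl member lies lower at B3LYP/def2-SVP and at B3LYP-D3(BJ)/def2-SVP.

How often such an estimate holds was counted on some computed cases of the class; for further cases it may hold less often.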